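A: `[H]/N=[C:10]([C:11](C)=O)/[CH:7]=[CH:2]\[CH3:5]>>C[CH:11]=O.N=[C:10]=[CH:7][CH:2]=[CH2:5]` is the first reaction and `C[CH:9]1[CH2:3][NH:6][CH:12]1N>>C/[CH:9]=[CH:12]/N.[NH:6]=[CH2:3]` is the second.

B: Start with the open chain of the first reaction and the groups on C10.

A: The first reaction starts from an open chain with C10 at its centre. C10 carries a double bond to an imine nitrogen, and the nitrogen keeps its own hydrogen. C10 also carries an acetyl group through C11 and a propenyl arm through C7.

B: Walk along the propenyl arm from C7 to its end.

A: C7 and C2 share the double bond, and each of them bears one hydrogen. C5 is the terminal methyl carbon, and H5 is one of its three hydrogens. On the other side of C10 sits the ketone carbon C11, with its oxygen and its own methyl group.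

B: Name the bonds that change at H5 and at C11.

A: C5-H5 breaks and C11-H5 forms, which carries H5 from the methyl carbon C5 over to the ketone carbon C11. C11-C10 breaks as well. C11 then stands free of the chain, with its oxygen, its methyl group and the former H5, and the piece it makes is acetaldehyde.

B: The chain left on C10 has to rearrange its double bonds. Take C7-C2 next.

A: C7-C2 drops to a single bond. C5-C2 rises to a double bond, and C10-C7 rises to a double bond. The nitrogen keeps its double bond to C10, so C10 ends with a double bond on each side, a ketenimine with a vinyl group on C7. At the transition state the reacting atoms C11, C10, C7, C2, C5 and H5 form a ring of six atoms.

B: At the end C5 is a methylene end with two hydrogens, and C11 is an aldehyde carbon holding the former H5.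

A: All barriers here stand at ωB97M-V/def2-TZVP on geometries from B3LYP-D3(BJ)/def2-SVP in the gas phase; each barrier is counted from the minimum at the reactant end of the path. A frequency calculation at B3LYP-D3(BJ)/def2-SVP gives the zero-point and thermal terms; the temperature is 298.15 K. The barrier of the first reaction, kind by kind, in kcal/mol: 65.9 (electronic energy), 61.8 (with zero-point energy), 61.4 (enthalpy), 63.2 (free energy, harmonic, 1 atm), 62.6 (free energy, low modes after Grimme, 1 M).

B: Now the four-membered ring of the second reaction. Tell me what hangs on C9 and C12.

A: The ring holds three carbons and one nitrogen. C9 carries a methyl group and one hydrogen, and C12 carries an amino group and one hydrogen. C3 is a methylene group, and N6 is the ring nitrogen with its hydrogen. Going round, C9 is bonded to C3, C3 to N6, N6 to C12, and C12 back to C9.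

B: Which bonds go in the ring around N6?

A: C9-C3 breaks and C12-N6 breaks, and these two bonds share no atom. The ring opens at both places in the same step.

B: Then come the two ring bonds that remain, C12-C9 and C3-N6.

A: C12-C9 rises to a double bond, and C3-N6 rises to a double bond. One piece that comes out is a propene chain with the methyl group on C9 and the amino group on C12. The other is the small imine of C3 and N6. At the transition state the reacting atoms C9, C3, N6 and C12 form a ring of four atoms.

B: The methyl group on C9 and the amino group on C12 stay on their carbons from start to end.

A: The barrier of the second reaction, kind by kind, in kcal/mol: 69.1 (electronic energy), 65.2 (with zero-point energy), 65.8 (enthalpy), 64.6 (free energy, harmonic, 1 atm), 64.7 (free energy, low modes after Grimme, 1 M). A move of the standard state from 1 atm to 1 M changes neither free-energy barrier: one species goes in and one saddle point comes out in each reaction. Apart from the standard state, the last step moves the first reaction's barrier by -0.6 and the second's by +0.1 kcal/mol: the low modes' treatment after Grimme.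

B: Lay the two drawings next to each other and begin with the carbon-carbon bonds.

A: Each reaction has one carbon-carbon bond that breaks, and each ends with a nitrogen double-bonded to carbon. The ketone oxygen belongs to the first reaction alone, and the amino group to the second. The second reaction starts from a ring and the first from an open chain.

B: And the bonds to hydrogen?

A: In the chain one of them is lost and a new one closes on the ketone carbon, while in the ring drawing each one stays in place. Side by side, one or more of the bonds that form or break in the first reaction end at a hydrogen atom, in the second reaction none does; both start from one molecule and end as more than one; the two are paired because their electronic barriers lie within 5.0 kcal/mol, their heavy atoms within three, they share no molecule and are not of one class. The second reaction's barrier is the higher in both: by 3.2 kcal/mol in electronic energy and by 2.1 kcal/mol in free energy (low modes after Grimme, 1 M), a gap narrower by 1.1 kcal/mol. Step by step, the first reaction's barrier less the second's changes by -0.2 with zero-point energy, by -1.0 on the way to enthalpy, by +3.0 on the way to free energy and by -0.7 kcal/mol in the last step; a plus raises the first reaction's barrier against the second's. Of the four steps the step to free energy moves the gap most; among pairs of this kind (a hydrogen at the changing bonds in one reaction alone; both from one molecule to more than one) chosen as this one is, computed alike, in which one step leads at all, it is that step in 19 of every 100; the parts of the step to free energy and of the step to enthalpy have opposite signs. From enthalpy to free energy (harmonic, 1 atm) the first reaction's barrier shifts by +1.8 and the second reaction's by -1.2 kcal/mol; 3.0 kcal/mol lies between the two steps, and the higher one is the first reaction's. The first reaction: translation 0.0, rotation 0.0, vibrations +1.8 kcal/mol: together the step of +1.8 kcal/mol from enthalpy to free energy (harmonic, 1 atm). The second reaction's step from enthalpy to free energy (harmonic, 1 atm), -1.2 kcal/mol, by its parts: 0.0 from translation, -0.1 from rotation, -1.1 kcal/mol from vibrations. Of the two parts of this step, only in the vibrations do the two reactions differ by more than 0.5 kcal/mol: by 2.9 kcal/mol; not in the motion of whole molecules (translation and rotation); in 99 of 100 pairs of this kind in which this step leads the larger of the two differences comes from the vibrations. This pair's two zero-point steps are about the same; in 82 of 100 pairs of this kind the zero-point step is the lower where a hydrogen is among the atoms whose bonds form or break; this share is counted over all pairs of the kind, and asks only which zero-point step is the lower.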